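Student: When this nitrile oxide meets this alkyne, which atoms join, and which groups end up side by side?

Tutor: Take the structures as drawn, `CC(=O)[C:2]#[N+:4][O-:7].COC(=O)C[C:5]#[C:8]C>>COC(=O)C[c:5]1[c:2](C(C)=O)[n:4][o:7][c:8]1C`, and begin with the groups at the reacting atoms. In the nitrile oxide an acetyl group sits on C2, which is triply bonded to N4; N4 carries a formal positive charge and is joined to O7, which carries a formal negative charge. In the alkyne, C5 and C8 are the two ends of the triple bond: C5 carries a methylene group bonded to a methyl ester, and C8 carries a methyl group. The step drawn here, read from left to right, is a 1,3-dipolar cycloaddition of a nitrile oxide to an alkyne. Two bonds form: C2-C5 joins the acetyl-bearing carbon to the methylene-bearing alkyne carbon, and O7-C8 joins the oxygen to the methyl-bearing alkyne carbon. The product is a neutral five-membered ring running C5, C2, N4, O7, C8. In a Kekulé drawing of that ring, C2-N4 and C5-C8, each triple in its reactant, are double bonds. The acetyl and methylene groups stand on neighbouring ring carbons, and the methyl group stands on the ring carbon bonded to oxygen.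

The structures are the gas-phase ones throughout, and a solvent model is laid on them in single-point calculations; every barrier here is an electronic energy at B3LYP-D3(BJ)/def2-SVP; as its zero a barrier has the separated molecules. This step's barrier stands at 5.6 kcal/mol in the gas phase and at 7.8 kcal/mol in a conductor-like polarizable continuum model of toluene: the change of medium shifts the barrier by +2.2 kcal/mol. Looking at all 285 counted steps of this class, the median of the shifts is +1.1 kcal/mol, and +0.6 kcal/mol to +1.6 kcal/mol is the span of eight in ten; this step is one of the counted; it lies above that span. Where a further step of this class comes in, add 1.1 kcal/mol to the value in the gas phase, and the result estimates that step's barrier in the conductor-like model of toluene, the margin being 0.5 kcal/mol, the span's greatest distance from the median; the margin speaks of the shift alone and leaves open whether the continuum model is right. Carried out on this step, the rule gives 5.6 kcal/mol plus 1.1 kcal/mol, that is 6.7 kcal/mol; in the conductor-like model of toluene the calculation finds 7.8 kcal/mol, a distance of 1.1 kcal/mol, outside the margin; had nothing been added, 2.2 kcal/mol would lie between the two.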